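`CC(C)[C:9]#[N+:1][O-:5].FC(F)(F)[C:7]#[CH:2]>>CC(C)[c:9]1[n:1][o:5][cH:2][c:7]1C(F)(F)F`

`CC(C)[C:9]#[N+:1][O-:5].c1csc([C:7]#[CH:2])c1>>CC(C)[c:9]1[n:1][o:5][cH:2][c:7]1-c1cccs1`

The two reactions drawn here belong to one class: read from left to right, each is a 1,3-dipolar cycloaddition of a nitrile oxide to an alkyne.

One thing differs between the two drawings: the group on C7, which is a trifluoromethyl group in the trifluoromethyl member and a 2-thienyl group in the 2-thienyl member. The rest of the alkyne is the same in both, a carbon-carbon triple bond between C7 and C2 with a hydrogen on C2. The trifluoromethyl group is one carbon carrying three fluorines; the 2-thienyl group is a five-membered ring with one sulfur, attached to C7 through the ring carbon next to that sulfur. The other partner is also the same in both: an isopropyl group on C9, then C9 triple-bonded to N1, and N1 bonded to O5, with the positive charge drawn on N1 and the negative charge on O5. Two bonds form, C9-C7 and O5-C2, and the drawing has no bond breaking. The changed group therefore sits directly on a reacting atom, C7, which is one end of the new C9-C7 bond. Each product is an isoxazole, a five-membered ring running O5, N1, C9, C7, C2 and back to O5, with the isopropyl group on C9, the hydrogen on C2, and on C7 the group that the member is named for.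

The geometries come from the gas phase for both media; both members' barriers are counted from the separated molecules; at 1.0 kcal/mol or less a gap counts as too close to call; every barrier below is an electronic energy at B3LYP-D3(BJ)/def2-SVP.

In the gas phase the barrier is 4.7 kcal/mol for the trifluoromethyl member and 10.2 kcal/mol for the 2-thienyl member: the trifluoromethyl member has the lower barrier, by 5.5 kcal/mol.

For the trifluoromethyl member the barrier in a conductor-like polarizable continuum model of toluene is 6.4 kcal/mol, for the 2-thienyl member it is 11.8 kcal/mol; the trifluoromethyl member's is the lower by 5.4 kcal/mol.

The change from the gas phase to the conductor-like model of toluene moves the trifluoromethyl member's barrier by +1.7 kcal/mol and the 2-thienyl member's by +1.6 kcal/mol; the 2-thienyl member's barrier less the trifluoromethyl member's makes a gap of +5.5 kcal/mol before the change and of +5.4 kcal/mol after, a move of 0.1 kcal/mol.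

Across 342 counted pairs of 234 reactions in this class, barriers move by 1.1 kcal/mol in the median, gaps by 0.2 kcal/mol, each taken without its sign; in eight of ten pairs the gap moves by 0.5 kcal/mol at most; 180 of the pairs have a gap that is called in the gas phase: in the conductor-like model of toluene the order is kept in 162 of these, turned round in none and too close to call in 18; this pair is one of those counted.

If a further pair of this class is in question, carry the gap over from the gas phase to the conductor-like model of toluene unchanged and allow 0.5 kcal/mol, which covers eight cases of ten; a single barrier is another matter: its median move, 1.1 kcal/mol, is at least twice the gap's, 0.2 kcal/mol; these numbers leave aside how near the continuum model comes to the truth.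

Worked on this pair: a move of 0.1 kcal/mol, within the allowance of 0.5 kcal/mol; the trifluoromethyl member has the lower barrier in the gas phase and in the conductor-like model of toluene alike: the order holds.

How often such an estimate holds was counted on some computed cases of the class; for further cases it may hold less often.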